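The ethoxy group and the formal charges are what the drawing offers at the reacting atoms in `[CH:3]#[N+:1][CH2-:8].CCO[C:5]1=[CH:7]CCC1>>CCO[C@@:5]12CCC[C@@H:7]1[CH:3]=[N:1][CH2:8]2`. On the alkene side, the ethoxy group sits directly on C5, while C7 carries one hydrogen, and each of these carbons also has a methylene group as a neighbour. The ring of this partner has five members as drawn. On the other side, N1 bears the formal positive charge and stands between C3 and C8. C3 is the terminal carbon of the triple bond, and C8 is a methylene end with the formal negative charge. Apart from N1, only hydrogen sits on C3 and C8. The labels pair these ends with the alkene carbons: C3 meets C7, the carbon with the hydrogen, and C8 meets C5, the carbon with the ethoxy group. C3-C7 forms, C8-C5 forms, C3-N1 drops from a triple to a double bond, and C7-C5 drops to a single bond. The product as drawn has two fused rings of five members, and the ethoxy group remains at a ring fusion carbon.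

As drawn, from left to right, this step is a 1,3-dipolar cycloaddition of a nitrile ylide to an alkene.

How high is the barrier of this step? From which zero is it counted, and how far does the number move when the level of theory changes?

The setting, unless another is named: electronic energy, ωB97M-V/def2-TZVP//B3LYP-D3(BJ)/def2-SVP, the gas phase, with a barrier measured from the separated molecules. For this step, the calculation arrives at a barrier of 13.7 kcal/mol at ωB97M-V/def2-TZVP//B3LYP-D3(BJ)/def2-SVP in the gas phase, in electronic energy, above the separated molecules.

Separated molecules are one zero. The reactant end of the path offers another, the complex of the two partners, a minimum of its own. The same saddle point carries a barrier of 18.7 kcal/mol at ωB97M-V/def2-TZVP//B3LYP-D3(BJ)/def2-SVP in the gas phase, in electronic energy, above the complex of the two partners. How far apart do the two zeros lie at the level of the geometries? Counted from the complex of the two partners the barrier in electronic energy at B3LYP-D3(BJ)/def2-SVP in the gas phase is 6.6 kcal/mol higher than counted from the separated molecules. The depth of the complex is no sharp number here: in a double-zeta basis close partners borrow each other's basis functions, and that lowers both the complex and the transition state by a few kcal/mol against the separated molecules.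

What of the level of theory itself? Here the structures stay fixed and only the energy method is exchanged. Level after level on the same structures (the saddle point and the minima on both sides, from B3LYP-D3(BJ)/def2-SVP), the barrier in electronic energy above the separated molecules in the gas phase reads 10.5 kcal/mol at B3LYP-D3(BJ)/def2-SVP, 17.4 kcal/mol at B3LYP/6-31G(d), 11.9 kcal/mol at M06-2X/6-311+G(d,p), 10.6 kcal/mol at M06-2X/6-31G(d) and 13.7 kcal/mol at ωB97M-V/def2-TZVP.

Each of three of these values can also be set against the level that produced the geometries. Taking the first, in electronic energy in the gas phase, the change from B3LYP-D3(BJ)/def2-SVP to B3LYP/6-31G(d)//B3LYP-D3(BJ)/def2-SVP raises the barrier, counted from the separated molecules, by 6.9 kcal/mol. Next, in electronic energy in the gas phase, the change from B3LYP-D3(BJ)/def2-SVP to M06-2X/6-311+G(d,p)//B3LYP-D3(BJ)/def2-SVP raises the barrier, counted from the separated molecules, by 1.4 kcal/mol. Finally, in electronic energy in the gas phase, the change from B3LYP-D3(BJ)/def2-SVP to M06-2X/6-31G(d)//B3LYP-D3(BJ)/def2-SVP moves the barrier, counted from the separated molecules, by 0.1 kcal/mol: the two values count as about the same.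

Where does the step lead, once the new ring has closed? The step has a -58.8 kcal/mol reaction energy at B3LYP-D3(BJ)/def2-SVP in the gas phase, in electronic energy, between the minima at the two ends of the path. It also has a -67.6 kcal/mol reaction energy at ωB97M-V/def2-TZVP//B3LYP-D3(BJ)/def2-SVP in the gas phase, in electronic energy, between the minima at the two ends of the path.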